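Which bonds change in the step `COC(=O)[C@:6]12CC(C)(C)[C@H:9]([CH:3]=[CH:7]1)[O:8][C:5]2=O>>COC(=O)[C:6]1=[CH:7][CH:3]=[CH:9]C(C)(C)C1.O=[C:5]=[O:8]`, and how high is its barrier?

C6 is a bridgehead that bears the methyl ester group and is bonded to the carbonyl carbon C5, to the alkene carbon C7 and to a methylene group. C9, the other bridgehead, bears one hydrogen and is bonded to the ring oxygen O8, to the alkene carbon C3 and to a carbon with two methyl groups, the neighbour of that methylene group.

The step drawn here, read from left to right, is a retro-Diels-Alder loss of carbon dioxide from the bicyclic adduct of a 2-pyrone and an alkene.

In the reactant, three bridges of two atoms each join C6 and C9, and any two of these bridges close a six-membered ring. Both bridgeheads are stereocentres as drawn. Two bonds break, one at each bridgehead: C6-C5 and C9-O8. The bridge of C5 and O8 departs as carbon dioxide, in which O8-C5 rises to a double bond and C5 holds its carbonyl oxygen by the second double bond. The other product is a ring of six carbons with a new diene: C6-C7 rises to a double bond, C3-C9 rises to a double bond, and C7-C3 drops to a single bond. C6 now bears the methyl ester group on a double bond to C7, and C9 bears its hydrogen on a double bond to C3, with neither atom a stereocentre any longer.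

Barriers from the reactant at its lowest located minimum, in electronic energy, in the gas phase, on geometries optimised at B3LYP-D3(BJ)/def2-SVP. 36.5 kcal/mol at M06-2X/def2-TZVP, 36.2 kcal/mol at ωB97M-V/def2-TZVP: this step's barrier moves by -0.3 kcal/mol between the two. For that change the class's median is -0.5 kcal/mol over 244 steps computed alike; eight of ten lie between -0.7 kcal/mol and -0.2 kcal/mol; this step lies inside that span. The barrier at ωB97M-V/def2-TZVP of a next step computed alike is estimated by its barrier at M06-2X/def2-TZVP with the class's median added, give or take 0.3 kcal/mol: of the steps counted, eight of ten or more bear that out. With nothing added this step's barriers at M06-2X/def2-TZVP and at ωB97M-V/def2-TZVP lie 0.3 kcal/mol apart; adding the median gives 36.0 kcal/mol and leaves 0.2 kcal/mol: within the allowance. The 244 steps counted include this step.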